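The reactant `C=C[C@H](OC(=C)C)C(OC)OC` is an allyl vinyl ether, written with labels as `COC(OC)[C@H:2]([CH:9]=[CH2:7])[O:5][C:8](C)=[CH2:3]`. The oxygen O5 links two carbon fragments. On one side stands C2, a stereocentre that bears the dimethyl acetal carbon and the vinyl group made of C9 and the methylene end C7. On the other side stands C8, which bears a methyl group and the methylene end C3. The two methylene ends are not bonded to each other in the reactant, and the chain from C3 through C8, O5, C2 and C9 to C7 holds six atoms.

The product `COC(/[CH:2]=[CH:9]\[CH2:7][CH2:3][C:8](C)=[O:5])OC` tells which bonds change. C3-C7 forms and O5-C2 breaks. C8-O5 rises to a double bond, which gives a methyl ketone, and C2-C9 rises to a double bond next to the acetal carbon. C3-C8 drops to a single bond and C9-C7 drops to a single bond. At the saddle point the reacting atoms form a ring of six atoms, and its shape is a boat. The saddle point and the minima on both sides were optimised at B3LYP-D3(BJ)/def2-SVP in the gas phase; every other level is a single point on those structures.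

How high is the barrier of this step, and how far does the number differ when another level is applied to the same structures? As a convention, energies are given in electronic energy at B3LYP-D3(BJ)/def2-SVP in the gas phase, unless something else is named, and a barrier is counted from the reactant at its lowest located minimum. For the geometry's own level the calculation finds a barrier of 30.3 kcal/mol in electronic energy above the reactant at its lowest located minimum at B3LYP-D3(BJ)/def2-SVP in the gas phase. The next entry is a barrier of 28.1 kcal/mol in electronic energy above the reactant at its lowest located minimum at B3LYP-D3(BJ)/6-31G(d)//B3LYP-D3(BJ)/def2-SVP in the gas phase. Then comes a barrier of 33.0 kcal/mol in electronic energy above the reactant at its lowest located minimum at B3LYP/def2-SVP//B3LYP-D3(BJ)/def2-SVP in the gas phase. The single point that follows yields a barrier of 30.7 kcal/mol in electronic energy above the reactant at its lowest located minimum at B3LYP/6-31G(d)//B3LYP-D3(BJ)/def2-SVP in the gas phase. The remaining level returns a barrier of 36.3 kcal/mol in electronic energy above the reactant at its lowest located minimum at M06-2X/6-311+G(d,p)//B3LYP-D3(BJ)/def2-SVP in the gas phase.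

What does the step release? The computed answer is a reaction energy of -18.5 kcal/mol in electronic energy between the separate, relaxed molecules of the two sides at B3LYP-D3(BJ)/def2-SVP in the gas phase. Beside it stands a reaction energy of -19.3 kcal/mol in electronic energy between the separate, relaxed molecules of the two sides at B3LYP-D3(BJ)/6-31G(d)//B3LYP-D3(BJ)/def2-SVP in the gas phase. A further single point has a reaction energy of -18.9 kcal/mol in electronic energy between the separate, relaxed molecules of the two sides at B3LYP/def2-SVP//B3LYP-D3(BJ)/def2-SVP in the gas phase. After that comes a reaction energy of -19.7 kcal/mol in electronic energy between the separate, relaxed molecules of the two sides at B3LYP/6-31G(d)//B3LYP-D3(BJ)/def2-SVP in the gas phase. The series closes with a reaction energy of -17.1 kcal/mol in electronic energy between the separate, relaxed molecules of the two sides at M06-2X/6-311+G(d,p)//B3LYP-D3(BJ)/def2-SVP in the gas phase.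

Now the shifts of the barrier, in the same order. Set against B3LYP-D3(BJ)/def2-SVP, B3LYP-D3(BJ)/6-31G(d)//B3LYP-D3(BJ)/def2-SVP lowers the barrier, counted from the reactant at its lowest located minimum, by 2.2 kcal/mol, both in electronic energy in the gas phase. Set against B3LYP-D3(BJ)/def2-SVP, B3LYP/def2-SVP//B3LYP-D3(BJ)/def2-SVP raises the barrier, counted from the reactant at its lowest located minimum, by 2.6 kcal/mol, both in electronic energy in the gas phase. Set against B3LYP-D3(BJ)/def2-SVP, B3LYP/6-31G(d)//B3LYP-D3(BJ)/def2-SVP moves the barrier, counted from the reactant at its lowest located minimum, by 0.4 kcal/mol, which counts as about the same, both in electronic energy in the gas phase. Set against B3LYP-D3(BJ)/def2-SVP, M06-2X/6-311+G(d,p)//B3LYP-D3(BJ)/def2-SVP raises the barrier, counted from the reactant at its lowest located minimum, by 6.0 kcal/mol, both in electronic energy in the gas phase.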